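`C[CH2:7][OH:3].C[C@@H](c1c(F)c(F)c(F)c(F)c1F)[CH:8]=[O:4]`

Two bonds have to be made, H7-C8 and H3-O4, and two have to be broken, H7-C7 and O3-H3, in the reaction drawn as `C[CH2:7][OH:3].C[C@@H](c1c(F)c(F)c(F)c(F)c1F)[CH:8]=[O:4]>>C[CH:7]=[O:3].C[C@@H](c1c(F)c(F)c(F)c(F)c1F)[CH2:8][OH:4]`. As drawn, from left to right, this step is an uncatalysed transfer of two hydrogens from an alcohol to a carbonyl group. Take nothing on trust, and check that against the atoms. Both hydrogens start in the alcohol `C[CH2:7][OH:3]`, H7 on C7 and H3 on O3. C7 also carries a methyl group and one further hydrogen, and neither is touched. Both hydrogens end on the carbonyl compound `C[C@H]([CH:8]=[O:4])c1c(F)c(F)c(F)c(F)c1F`, the former H7 on C8 and the former H3 on O4. C8 is joined to a carbon that bears a methyl group and a ring with five fluorines, and no carbon-fluorine bond stands among those drawn to change. The drawing also demands two further changes: C7-O3 rises to a double bond, and C8-O4 drops to a single bond. The new carbonyl compound is `CC=O`, and the new alcohol is `C[C@H](CO)c1c(F)c(F)c(F)c(F)c1F`. A drawing, though, holds neither a distance nor an energy, so a sceptic wants the terms fixed now: here the level is B3LYP-D3(BJ)/def2-SVP in the gas phase, energies are told in electronic energy and a barrier is measured from the complex of the two partners, save where something else is named. The charges are IAO charges and the bond orders are of Wiberg's kind, in the IAO basis.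

How far do H7 and H3 stand from C8 and O4 at a point near the start of the stretch? 6% of the way along the stretch of the path in which the bonds change, the electronic energy at B3LYP-D3(BJ)/def2-SVP in the gas phase lies 13.0 kcal/mol above the complex of the two partners; H7-C8 measures 1.86 Å (bond order 0.07), H3-O4 measures 1.63 Å (0.11), H7-C7 measures 1.11 Å (0.88), O3-H3 measures 0.98 Å (0.76). C7 and C8 are the two carbons that share H7 on the way, and O3 and O4 are the two oxygens that share H3. The path has a single stage.

How high is the top of this path? The calculation gives a barrier that comes to 29.4 kcal/mol in electronic energy above the complex of the two partners at B3LYP-D3(BJ)/def2-SVP in the gas phase. Beside it stands a barrier that comes to 33.7 kcal/mol in electronic energy above the complex of the two partners at ωB97M-V/def2-TZVP//B3LYP-D3(BJ)/def2-SVP in the gas phase.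

Where does the transition state lie? The transition state comes at 53% of the stretch of the path in which the bonds change. And where does it lie by the bond changes themselves? Judged by how far the bond changes have come at the transition state, 49% on average (under 40% early, over 60% late), the transition state is central; the per cent of the stretch says where it lies on the way, which is another measure. What do the distances from H7 to C7 and C8, and from H3 to O3 and O4, come to at that place? 53% of the way along the stretch of the path in which the bonds change, the electronic energy at B3LYP-D3(BJ)/def2-SVP in the gas phase lies 29.4 kcal/mol above the complex of the two partners; H7-C8 measures 1.34 Å (bond order 0.47), H3-O4 measures 1.22 Å (0.41), H7-C7 measures 1.36 Å (0.46), O3-H3 measures 1.17 Å (0.46).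

The path goes on beyond the point at 53% of that stretch: the energy there is still 36.7 kcal/mol above the minimum at the product end of the path. The step has a reaction energy that comes to -7.3 kcal/mol in electronic energy between the minima at the two ends of the path at B3LYP-D3(BJ)/def2-SVP in the gas phase.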